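In `C1CCC([N+:11]#[C-:1])C1.C[c:5]1[n:8][n:6][c:7](C)[n:2][n:9]1>>C[C@@:5]12/[C:1](=[N:11]\C3CCCC3)[C@@:7](C)([N:6]=[N:8]1)[N:2]=[N:9]2`, a methyl group sits on each of the two ring carbons C5 and C7 of the six-membered tetrazine, and these two carbons stand opposite each other across the ring. Each of them has two ring nitrogens next to it: N8 and N9 on C5, N6 and N2 on C7. The ring also holds two nitrogen-nitrogen links, N6-N8 and N9-N2. The other reacting atom is C1, the terminal carbon of the isocyanide. It bears a formal negative charge and is triply bonded to N11, which bears a formal positive charge and the cyclopentyl ring. The product side shows C1 bonded to both C5 and C7, so this one carbon bridges the two methyl-bearing carbons. Two bonds form, C1-C5 and C1-C7, and none is drawn as broken. C5-N9, C5-N8, N2-C7 and C7-N6 each drop to a single bond, while N9-N2 and N6-N8 each rise to a double bond. C1-N11 is drawn as a double bond on the right, and N11 still holds the cyclopentyl ring. The step drawn here, read from left to right, is a [4+1] cycloaddition of an isocyanide to a 1,2,4,5-tetrazine.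

The structures of the saddle point and of the minima on both sides come from an optimisation at B3LYP-D3(BJ)/def2-SVP in the gas phase; each other level enters as a single point on those structures. How high is the barrier to forming C1-C5 and C1-C7, and what does a change of level do to that number? What separates the two sides of the equation at each level? Unless something else is named, an energy here is an electronic energy at B3LYP-D3(BJ)/def2-SVP in the gas phase, and a barrier is counted from the separated molecules.

The first of the other levels changes the basis set and leaves the rest of the method in place, and going from B3LYP-D3(BJ)/def2-SVP to B3LYP-D3(BJ)/6-31G(d)//B3LYP-D3(BJ)/def2-SVP, in electronic energy in the gas phase, lowers the barrier, counted from the separated molecules, by 1.1 kcal/mol. The second keeps that basis set and changes the method, and going from B3LYP-D3(BJ)/def2-SVP to M06-2X/6-31G(d)//B3LYP-D3(BJ)/def2-SVP, in electronic energy in the gas phase, raises the barrier, counted from the separated molecules, by 1.1 kcal/mol. The third changes both method and basis set, and going from B3LYP-D3(BJ)/def2-SVP to ωB97X-D/6-311+G(d,p)//B3LYP-D3(BJ)/def2-SVP, in electronic energy in the gas phase, raises the barrier, counted from the separated molecules, by 3.4 kcal/mol. With these shifts in hand, the barriers themselves come next. Keeping the structures of the saddle point and of the minima on both sides as B3LYP-D3(BJ)/def2-SVP gave them, the barrier in electronic energy above the separated molecules in the gas phase is 12.4 kcal/mol at B3LYP-D3(BJ)/def2-SVP, 11.3 kcal/mol at B3LYP-D3(BJ)/6-31G(d), 13.5 kcal/mol at M06-2X/6-31G(d) and 15.8 kcal/mol at ωB97X-D/6-311+G(d,p).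

Now the reaction energies. The step as drawn has a reaction energy in electronic energy between the separate, relaxed molecules of the two sides at B3LYP-D3(BJ)/def2-SVP in the gas phase that comes to -6.4 kcal/mol. Next stands a reaction energy in electronic energy between the separate, relaxed molecules of the two sides at B3LYP-D3(BJ)/6-31G(d)//B3LYP-D3(BJ)/def2-SVP in the gas phase that comes to -8.5 kcal/mol. Beside it come a reaction energy in electronic energy between the separate, relaxed molecules of the two sides at M06-2X/6-31G(d)//B3LYP-D3(BJ)/def2-SVP in the gas phase that comes to -7.7 kcal/mol and a reaction energy in electronic energy between the separate, relaxed molecules of the two sides at ωB97X-D/6-311+G(d,p)//B3LYP-D3(BJ)/def2-SVP in the gas phase that comes to -8.5 kcal/mol.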